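How high is the barrier for turning the amide in this molecule? Start with the drawing: `[N:4](c1nc(c(c2ncccc12)O)C(NCc1ccc(cc1)F)=O)([CH2:5][CH2:8][N:1]([CH3:6])[C:7](=[O:3])[CH3:2])C`. No bond forms or breaks: this is a rotation about the carbon-nitrogen bond of a tertiary amide. The moving part is C7-N1, the bond from the carbonyl carbon to the amide nitrogen; N1 also carries methyl C6 and methylene C8, the head of an ethylene chain running on to N4, while C7 holds O3 and the acetyl methyl C2. The source of both geometries and energies is OrbMol v2 (a neural network potential).

The forecaster saw the drawing, the type of step and a note on the start, and no number. It reasoned that the nitrogen lone pair donated into the carbonyl, that turning C7-N1 had to break that overlap, and that the barrier ought to be that of an ordinary tertiary acetamide. The forecaster judged that acetyl methyl C2 strained the flat form and that the twist relieved part of this, which put the barrier a little below that of a formamide, with no electron-withdrawing group on N1 and only a mild inductive pull from the chain to N4. It pictured N1 going pyramidal at the saddle, losing the overlap and leaving the axis at almost single-bond length. It then compared the two flat forms: at the start methylene C8 lay beside O3 and the small methyl C6 faced C2, while at the end C8 and its chain faced C2. That swap seemed to cost a little strain, perhaps along with weak contacts between the oxygen and the chain hydrogens, and the forecaster placed the end only slightly above the start.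

OrbMol v2 was fitted to ωB97M-V in def2-TZVPD. Now the calculation speaks, from the same starting form. Barriers count from the starting form, as gas-phase electronic energy. The turn costs a climb of 24.3 kcal/mol to the saddle point. The barrier belongs to a single initial conformer. For the barrier the forecast stood at 17.3 kcal/mol, 7.0 kcal/mol too low. The same saddle point gives a barrier of 16.2 kcal/mol for the way back. Counted from the start, the final form is 8.1 kcal/mol higher. On the end minus the start the forecaster gave 0.5 kcal/mol, which is 7.6 kcal/mol too low.

Now read the atoms themselves. The side of O3 is held by C8 at the outset and by C6 at the finish. The torsion angle O3-C7-N1-C6 goes from about -175° through 65° at the top to about 0°. The torsion angle O3-C7-N1-C8 is about -5° at the outset, -64° at the top and about 180° at the finish. At the top both groups on N1 lean toward O3, one on each face of the carbonyl plane. At the top the sum of the three bond angles at N1 comes to about 335°; it is 359° at the outset and 360° at the finish. C7-N1 runs from 1.36 Å at the outset to 1.44 Å at the top and to 1.37 Å at the finish. On the axis at the transition state the forecaster said 1.45 Å, which is 0.01 Å too long. C7-O3 is 1.23 Å at the outset, 1.21 Å at the top and 1.22 Å at the finish. C7-C2 is 1.51 Å at the outset, 1.50 Å at the top and 1.51 Å at the finish. Out along the chain, the motion continues. C8-C5 turns as well on the way. The torsion N1-C8-C5-N4 reads 128° at the top, against about 60° at the outset and about 170° at the finish. Just one of the two paths over the top was followed.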